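`C[S@@:7](=O)[O:8][CH2:5][C:2](C(=O)C(F)(F)F)=[CH2:6]`

C6-S7 and C5-O8 are the bonds to be made and broken in this reaction: `C[S@@:7](=O)[O:8][CH2:5][C:2](C(=O)C(F)(F)F)=[CH2:6]>>C[S@:7](=O)([CH2:6][C:2](C(=O)C(F)(F)F)=[CH2:5])=[O:8]`.

As drawn, from left to right, this step is a [2,3] rearrangement of an allyl sulfinate to an allyl sulfone.

What does the reactant carry at these atoms? S7 bears a methyl group, a doubly bonded oxygen without a label, and the singly bonded O8. O8 is joined to the methylene C5, and C5 to C2. C2 bears a ketone carbonyl with a trifluoromethyl group on it, and a double bond joins C2 to the terminal methylene C6.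

What is new in the product? C5-O8 breaks and C6-S7 forms, and O8-S7 rises to a double bond. S7 now bears the methyl group, C6 and two doubly bonded oxygens. C6-C2 drops to a single bond and C2-C5 rises to a double bond, and C5 is now the terminal methylene.

What do the reacting atoms form at the saddle point? S7, O8, C5, C2 and C6 form a ring of five atoms there.

Counted from the reactant at its lowest located minimum: electronic energies, gas phase, geometries from B3LYP-D3(BJ)/def2-SVP throughout.

Between B3LYP-D3(BJ)/def2-SVP and B3LYP-D3(BJ)/def2-TZVP this step's barrier moves by -6.9 kcal/mol: from 30.3 kcal/mol to 23.4 kcal/mol.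

For that change the class's median is -7.2 kcal/mol over 38 steps computed alike; eight of ten lie between -7.8 kcal/mol and -6.3 kcal/mol; this step lies inside that span.

What carries over to a next step computed alike is the barrier at B3LYP-D3(BJ)/def2-SVP plus the class's median, with an allowance of 0.9 kcal/mol, as an estimate of the barrier at B3LYP-D3(BJ)/def2-TZVP: eight of ten or more of the counted steps lay inside.

With nothing added this step's barriers at B3LYP-D3(BJ)/def2-SVP and at B3LYP-D3(BJ)/def2-TZVP lie 6.9 kcal/mol apart; adding the median gives 23.1 kcal/mol and leaves 0.3 kcal/mol: within the allowance.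

This step does not belong to the 38 steps counted.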